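Reading `CC(=O)[N-:5]/[N+:3](C)=[N:6]/C(F)F.Cl[C:7]#[CH:8]>>CC(=O)[N:5]1[N:3](C)[N:6](C(F)F)[CH:8]=[C:7]1Cl` from the left, an acetyl group sits on N5, which is drawn with the negative formal charge. Next to it stands N3, with a methyl group and the positive formal charge. N3 is drawn with a double bond to N6, which bears a difluoromethyl group. The three nitrogens make a chain, N5, N3, N6, with a substituent on each. In the second partner, C7 carries the chlorine, C8 carries a hydrogen, and a triple bond joins them.

The step drawn here, read from left to right, is a 1,3-dipolar cycloaddition of an azimine to an alkyne.

Two bonds form, N6-C8 and N5-C7, and the drawn product holds a ring of five atoms: N5, N3, N6, C8 and C7. That places the chlorine-bearing C7 on the acetyl-bearing N5, and the hydrogen-bearing C8 on N6 with its difluoromethyl group. N6-N3 drops to a single bond, C8-C7 is drawn as a double bond in the ring, and the two formal charges are gone from N5 and N3. The methyl group stays on N3, which now stands between N5 and N6 in the ring. Nothing is drawn as leaving: every atom of both partners stands in the product.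

The drawing leaves open where on the path the transition state lies and how high it stands. For all that comes next, energies are given in electronic energy at B3LYP-D3(BJ)/def2-SVP in the gas phase, unless something else is named, and a barrier is counted from the complex of the two partners, and the bond orders are of Wiberg's kind, in the IAO basis. Along the path the bonds change in one stage.

Where does the transition state lie? The transition state comes at 40% of the stretch of the path in which the bonds change. The atoms to watch at that point are N6 and C8, and N5 and C7. 40% into the stretch of the path in which the bonds change, the electronic energy at B3LYP-D3(BJ)/def2-SVP in the gas phase stands at 15.8 kcal/mol above the complex of the two partners; N6-C8 is 2.08 Å long (bond order 0.35), N5-C7 is 2.32 Å long (0.25).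

How far have the two forming bonds come at this transition state, by the measure of bond order? The two forming bonds have made 29% of their change in bond order at the transition state, on average: by that measure (under 40% early, over 60% late) it is early; where it lies on the way, in per cent of the stretch, is another measure.

How high is the barrier? The calculation gives a barrier of 15.8 kcal/mol in electronic energy above the complex of the two partners at B3LYP-D3(BJ)/def2-SVP in the gas phase. Beside it stands a barrier of 20.4 kcal/mol in electronic energy above the complex of the two partners at ωB97M-V/def2-TZVP//B3LYP-D3(BJ)/def2-SVP in the gas phase.

The atoms N6, C8, N5 and C7 come up once more. 76% into the stretch of the path in which the bonds change, the electronic energy at B3LYP-D3(BJ)/def2-SVP in the gas phase stands at 6.5 kcal/mol below the complex of the two partners; N6-C8 is 1.61 Å long (bond order 0.89), N5-C7 is 1.94 Å long (0.65).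

The point at 76% of that stretch is not the path's end: its energy stands 54.3 kcal/mol above the minimum at the product end of the path. The step as drawn has a -60.8 kcal/mol reaction energy in electronic energy between the minima at the two ends of the path at B3LYP-D3(BJ)/def2-SVP in the gas phase.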